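`C/[CH:4]=[N:9]\N.N=[C:3]=[O:5]`

The bonds N9-C3, C4-O5, C3-O5 and C4-N9 are those that change in the reaction `C/[CH:4]=[N:9]\N.N=[C:3]=[O:5]>>[H]/N=[C:3]1/[O:5][CH:4](C)[N:9]1N`. A carbon-nitrogen bond forms, a carbon-oxygen bond forms, a carbon-nitrogen double bond becomes a single bond and a carbon-oxygen double bond becomes a single bond: this step and the other members of its class, steps that start from two molecules, taken from a public data set and computed anew, share this pattern of bonds. The sorting looks at the changing bonds and at which of them share an atom, at nothing beyond in the molecules; the members hold up to 9 non-hydrogen atoms. The first molecule, `C/[CH:4]=[N:9]\N`, is the hydrazone of acetaldehyde. Its C4 carries a methyl group and one hydrogen and is doubly bonded to N9, and N9 carries an amino group, whose nitrogen has no label. The second molecule, `N=[C:3]=[O:5]`, is isocyanic acid, a chain of three heavy atoms with C3 in the middle: C3 is doubly bonded to O5 on one side and, on the other, to an unlabelled nitrogen that carries one hydrogen. Of the two new bonds, N9-C3 joins the imine nitrogen of the hydrazone to the carbon of the acid, and C4-O5 joins the imine carbon to the oxygen of the acid. C3-O5 drops to a single bond and C4-N9 drops to a single bond. The product, `[H]/N=[C:3]1/[O:5][CH:4](C)[N:9]1N`, holds a new four-membered ring of C3, O5, C4 and N9. In that ring C3 bears the imino group, C4 the methyl group and a hydrogen, and N9 the amino group. Gas phase, electronic energies, barriers from the separated molecules; the geometries come from B3LYP-D3(BJ)/def2-SVP. Between M06-2X/def2-TZVP and ωB97M-V/def2-TZVP this step's barrier moves by -2.9 kcal/mol: from 45.1 kcal/mol to 42.2 kcal/mol. Of its class 88 steps are computed alike: for them that move has a median of -1.5 kcal/mol, and eight of ten lie between -2.3 kcal/mol and -0.9 kcal/mol: this step lies under the lower end of that span. For a next step of this class computed alike, add the class's median to its barrier at M06-2X/def2-TZVP and allow 0.8 kcal/mol either way for the barrier at ωB97M-V/def2-TZVP: in the class itself that held for eight of ten or more of the steps. Taken as it is, this step's barrier at M06-2X/def2-TZVP misses the one at ωB97M-V/def2-TZVP by 2.9 kcal/mol; once the median is added the distance is 1.4 kcal/mol (the sum: 43.6 kcal/mol): outside the allowance. This step is one of the 88 steps counted.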